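In `CO[c:7]1[cH:3][cH:1]o[cH:6]1` a methoxy group sits on C7, and C7 is bonded to C6, one of the two ring carbons attached to the ring oxygen; the other is C1. C3, bonded to both C1 and C7, carries a hydrogen and no other group. In `COC([CH:4]=[O:8])OC` the carbonyl carbon C4 carries a dimethoxymethyl group and a hydrogen, and O8 is the carbonyl oxygen. As drawn, the step runs `CO[c:7]1[cH:3][cH:1]o[cH:6]1.COC(OC)[CH:4]=[O:8]>>COC(OC)[C@H:4]1[C@@H:1]2O[C@@H:6]([C:7](OC)=[CH:3]2)[O:8]1`. As drawn, from left to right, this step is a hetero-Diels-Alder reaction of a diene with a heterodienophile. The drawing requires that C1-C4 forms and that C6-O8 forms. C4-O8 drops to a single bond, as do C1-C3 and C7-C6, and C3-C7 rises to a double bond. Three bridges link C1 and C6 in the product: the ring oxygen, C4 with O8, and C3 with C7, which keeps the methoxy group.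

From these structures the forecaster reasoned that the ring would have to give up a stabilisation that an open-chain diene lacks. It expected the carbonyl pi bond to be costly to break as well. The forecaster reasoned that the methoxy group would make C6 the more nucleophilic end of the diene. It thought the pairing of C6 with O8 the less favourable one, and it expected a barrier raised by that mismatch. The forecaster judged the dimethoxymethyl group too weak an activator to help the carbonyl. The forecaster expected two new sigma bonds to outweigh the costs in the overall energy balance.

How high does the saddle point lie? Energies are given in electronic energy at ωB97M-V/def2-TZVP//B3LYP-D3(BJ)/def2-SVP in the gas phase and a barrier is counted from the separated molecules, unless something else is named. For this step the calculation yields a barrier of 20.1 kcal/mol at ωB97M-V/def2-TZVP//B3LYP-D3(BJ)/def2-SVP in the gas phase, in electronic energy, above the separated molecules. On the height of the saddle point: the blind forecast of 27.0 kcal/mol for the barrier in electronic energy above the separated molecules at ωB97M-V/def2-TZVP//B3LYP-D3(BJ)/def2-SVP in the gas phase turned out 6.9 kcal/mol too high.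

That figure starts from one particular zero. The two partners also form a complex at the reactant end of the path, a starting point of its own. Seen from that minimum, the same saddle point stands at a barrier of 26.2 kcal/mol at ωB97M-V/def2-TZVP//B3LYP-D3(BJ)/def2-SVP in the gas phase, in electronic energy, above the complex of the two partners. Counted from the complex of the two partners the barrier in electronic energy at B3LYP-D3(BJ)/def2-SVP in the gas phase is 8.4 kcal/mol higher than counted from the separated molecules. The depth of the complex is no sharp number here: in a double-zeta basis close partners borrow each other's basis functions, and that lowers both the complex and the transition state by a few kcal/mol against the separated molecules.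

The other variable on hand is the level of theory, with the geometries held fixed. Keeping the structures of the saddle point and of the minima on both sides as B3LYP-D3(BJ)/def2-SVP gave them, the barrier in electronic energy above the separated molecules in the gas phase is 18.3 kcal/mol at B3LYP-D3(BJ)/def2-SVP, 16.7 kcal/mol at B3LYP-D3(BJ)/6-31G(d), 21.6 kcal/mol at M06-2X/def2-TZVP, 16.8 kcal/mol at PBE0-D3(BJ)/def2-TZVP and 20.1 kcal/mol at ωB97M-V/def2-TZVP. Taken one at a time, with B3LYP-D3(BJ)/def2-SVP as the reference, M06-2X/def2-TZVP//B3LYP-D3(BJ)/def2-SVP gives a barrier, counted from the separated molecules, that is 3.3 kcal/mol higher, in electronic energy in the gas phase. Likewise, with B3LYP-D3(BJ)/def2-SVP as the reference, PBE0-D3(BJ)/def2-TZVP//B3LYP-D3(BJ)/def2-SVP gives a barrier, counted from the separated molecules, that is 1.5 kcal/mol lower, in electronic energy in the gas phase. In the same way, with B3LYP-D3(BJ)/def2-SVP as the reference, B3LYP-D3(BJ)/6-31G(d)//B3LYP-D3(BJ)/def2-SVP gives a barrier, counted from the separated molecules, that is 1.6 kcal/mol lower, in electronic energy in the gas phase.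

The last question is where the step leads. The step delivers a reaction energy of -7.8 kcal/mol at ωB97M-V/def2-TZVP//B3LYP-D3(BJ)/def2-SVP in the gas phase, in electronic energy, between the separate, relaxed molecules of the two sides. The blind forecast of -5.0 kcal/mol for the reaction energy in electronic energy between the separate, relaxed molecules of the two sides at ωB97M-V/def2-TZVP//B3LYP-D3(BJ)/def2-SVP in the gas phase turned out 2.8 kcal/mol too high. The path itself closes on a reaction energy of 1.9 kcal/mol at ωB97M-V/def2-TZVP//B3LYP-D3(BJ)/def2-SVP in the gas phase, in electronic energy, between the minima at the two ends of the path. The geometry's own level has a reaction energy of 8.7 kcal/mol at B3LYP-D3(BJ)/def2-SVP in the gas phase, in electronic energy, between the minima at the two ends of the path.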